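`C#[C:4][CH2:2][O:3][C:5](=O)C(N)=O`

A: Take the ring of atoms in which the bonds change: C4, C2, O3 and C5, a ring of four atoms at the saddle point. The reactant is `C#[C:4][CH2:2][O:3][C:5](=O)C(N)=O`. In it the methylene carbon C2 carries the alkyne carbon C4 on one side and the ester oxygen O3 on the other, and O3 is bonded to the carbonyl carbon C5.

B: And what leaves that ring?

A: C2 and O3 leave as `[O:3]=[CH2:2]`. C2-C4 breaks and C5-O3 breaks. C2-O3 rises to a double bond. C5-C4 forms, which puts the alkyne directly on the carbonyl carbon in `C#[C:4][C:5](=O)C(N)=O`.

B: So two bonds break and one forms, all in the same step. Where do the structures come from?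

A: The saddle point and the minima on both sides of it were optimised at B3LYP-D3(BJ)/def2-SVP. The other three levels are single points on those structures.

B: Then my questions are these. How high is the barrier? How does the number differ when the level changes? Before any number, state your convention.

A: Gladly: what follows is electronic energy at B3LYP-D3(BJ)/def2-SVP in the gas phase wherever nothing else is named, with each barrier counted from the minimum at the reactant end of the path.

B: Start with the differences, then. Keep the basis set and take the level that has no dispersion term.

A: For that one, in electronic energy in the gas phase, the change from B3LYP-D3(BJ)/def2-SVP to B3LYP/def2-SVP//B3LYP-D3(BJ)/def2-SVP raises the barrier, counted from the minimum at the reactant end of the path, by 2.3 kcal/mol.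

B: Next the two levels with the triple-zeta basis set.

A: Taking them one by one, in electronic energy in the gas phase, the change from B3LYP-D3(BJ)/def2-SVP to M06-2X/def2-TZVP//B3LYP-D3(BJ)/def2-SVP raises the barrier, counted from the minimum at the reactant end of the path, by 9.1 kcal/mol.

B: And the remaining one?

A: There, in electronic energy in the gas phase, the change from B3LYP-D3(BJ)/def2-SVP to ωB97M-V/def2-TZVP//B3LYP-D3(BJ)/def2-SVP raises the barrier, counted from the minimum at the reactant end of the path, by 6.5 kcal/mol.

B: Those are differences. A reader who quotes a barrier for this four-atom ring needs the values themselves, each tied to its level. What are they, in the same order?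

A: Here they stand side by side: with the saddle point and the minima on both sides kept as optimised at B3LYP-D3(BJ)/def2-SVP, the barrier in electronic energy above the minimum at the reactant end of the path in the gas phase comes to 71.1 kcal/mol at B3LYP-D3(BJ)/def2-SVP, 73.4 kcal/mol at B3LYP/def2-SVP, 80.1 kcal/mol at M06-2X/def2-TZVP and 77.6 kcal/mol at ωB97M-V/def2-TZVP.

B: What about the reaction energy, from the ester to formaldehyde and the alkynyl ketone? Begin with the level of the geometries.

A: The two end minima are separated by a reaction energy of 20.0 kcal/mol in electronic energy between the minima at the two ends of the path at B3LYP-D3(BJ)/def2-SVP in the gas phase.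

B: Without the dispersion term?

A: The single points yield a reaction energy of 19.4 kcal/mol in electronic energy between the minima at the two ends of the path at B3LYP/def2-SVP//B3LYP-D3(BJ)/def2-SVP in the gas phase.

B: And the last two levels?

A: One of them returns a reaction energy of 24.5 kcal/mol in electronic energy between the minima at the two ends of the path at M06-2X/def2-TZVP//B3LYP-D3(BJ)/def2-SVP in the gas phase, and the other returns a reaction energy of 22.4 kcal/mol in electronic energy between the minima at the two ends of the path at ωB97M-V/def2-TZVP//B3LYP-D3(BJ)/def2-SVP in the gas phase.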